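Can you take me through what happens to the four-membered ring in this molecule, bond by bond?

Gladly, and we begin at the reactant end of the path, with the molecule as drawn: `CC[C@@:4]1(C2CCCC2)[CH2:7][C:2](=O)[O:6]1`. The molecule holds a four-membered ring. Walk round it and you meet C4, C7, C2 and O6, and then you are back at C4. C4 carries an ethyl group and a cyclopentyl group, C7 is a methylene carbon, and C2 is a carbonyl carbon with its second oxygen outside the ring. O6 is the ring oxygen, bonded to both C2 and C4.

Now read the whole step as drawn: `CC[C@@:4]1(C2CCCC2)[CH2:7][C:2](=O)[O:6]1>>CC[C:4](C1CCCC1)=[CH2:7].O=[C:2]=[O:6]`. The step drawn here, read from left to right, is a loss of carbon dioxide from a beta-lactone ([2+2] cycloreversion to an alkene).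

Compare the two sides atom by atom. On the right, C4 and C7 stand in the alkene `[CH2:7]=[C:4](CC)C1CCCC1`, with the ethyl and cyclopentyl groups still on C4, and C2 and O6 stand in `O=[C:2]=[O:6]`. That tells us which bonds are involved. C7-C2 breaks and C4-O6 breaks; these are the two ring bonds that hold the two fragments to each other. C7-C4 rises to a double bond, and O6-C2 rises to a double bond. The two breaking bonds are the ones we will watch. Bond orders are Wiberg bond orders in the IAO basis.

Three questions are open. Where along the path does the transition state lie? How high is it? And do C4-O6 and C7-C2 change together, or one after the other?

Answering the second needs energies as well as bonds. Unless something else is named, an energy here is an electronic energy at B3LYP-D3(BJ)/def2-SVP in the gas phase, and a barrier is counted from the minimum at the reactant end of the path.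

Take the path now from the reactant end towards the product end, and keep your eye on the ring: the two bonds that must go, and the energy the molecule carries at each place. The place to stop is in the thick of the change, where both ring bonds can be read side by side. In the calculation, at 50% of the stretch of the path in which the bonds change the electronic energy at B3LYP-D3(BJ)/def2-SVP in the gas phase is 31.4 kcal/mol above the minimum at the reactant end of the path, with C7-C2 at 1.70 Å (bond order 0.68), C4-O6 at 2.20 Å (0.22).

Is this the top of the path, or does the top lie further on? The transition state comes at 54% of the stretch of the path in which the bonds change. Judged by how far the bond changes have come, the transition state is central.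

How high is that top? For the path itself the calculation gives a barrier in electronic energy above the minimum at the reactant end of the path at B3LYP-D3(BJ)/def2-SVP in the gas phase that comes to 31.9 kcal/mol. Beside it stands a barrier in electronic energy above the minimum at the reactant end of the path at ωB97M-V/def2-TZVP//B3LYP-D3(BJ)/def2-SVP in the gas phase that comes to 36.6 kcal/mol.

Now to the sequence of the two ring bonds. Along the path C4-O6 changes before C7-C2. C4-O6 is half changed at 37% of the stretch of the path in which the bonds change, and C7-C2 is half changed at 62% of that stretch. At the transition state, C7-C2 is less advanced than C4-O6. The path runs in one stage.

One last stop lies beyond the top, where the same two bonds can be read again. Set the carbon-oxygen bond and the carbon-carbon bond there beside their values at the stop we have already made. At this one, at 76% of the stretch of the path in which the bonds change the electronic energy at B3LYP-D3(BJ)/def2-SVP in the gas phase is 23.2 kcal/mol above the minimum at the reactant end of the path, with C7-C2 at 1.99 Å (bond order 0.28), C4-O6 at 2.36 Å (0.03). At 76% of that stretch the path is not yet at its end: the energy there lies 32.5 kcal/mol above the minimum at the product end of the path. The step carries a reaction energy in electronic energy between the minima at the two ends of the path at B3LYP-D3(BJ)/def2-SVP in the gas phase that comes to -9.3 kcal/mol.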